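Look at what sits on the reacting atoms in `C/[N+:5]([O-:1])=[CH:4]/C1CC1.FC(F)C[C:9]#[CH:2]>>C[N:5]1[O:1][CH:2]=[C:9](CC(F)F)[C@H:4]1C1CC1`. On the left, N5 carries a methyl group, the oxygen O1 and a double bond to C4, with a formal plus charge on N5 and a formal minus charge on O1. C4 carries a cyclopropyl group and one hydrogen. In the alkyne, the end carbon C2 bears a hydrogen, and C9 bears a difluoroethyl group.

Which atoms have to meet? The product tells you: its ring of five atoms runs N5, O1, C2, C9, C4. So C4-C9 forms and O1-C2 forms, two new bonds. C4-N5 drops to a single bond, and C9-C2, drawn triple on the left, is drawn double on the right. As drawn, from left to right, this step is a 1,3-dipolar cycloaddition of a nitrone to an alkyne.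

Where do the structures come from? The saddle point and the minima on both sides were optimised at B3LYP-D3(BJ)/def2-SVP, and each further level in this case is a single point on those geometries. At the saddle point, the reacting atoms form a ring of five atoms. Two questions are open for you. How high is the barrier, and how far does that number differ from level to level?

What follows is electronic energy at B3LYP-D3(BJ)/def2-SVP in the gas phase wherever nothing else is named, with each barrier counted from the separated molecules. Begin with the level of the geometry itself, where the calculation gives a barrier in electronic energy above the separated molecules at B3LYP-D3(BJ)/def2-SVP in the gas phase that comes to 7.7 kcal/mol. For the whole step it arrives at a reaction energy of -50.9 kcal/mol in electronic energy between the separate, relaxed molecules of the two sides at B3LYP-D3(BJ)/def2-SVP in the gas phase.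

Now keep the basis set and take away the dispersion term. What do you get? On those geometries you find a barrier in electronic energy above the separated molecules at B3LYP/def2-SVP//B3LYP-D3(BJ)/def2-SVP in the gas phase that comes to 16.6 kcal/mol. Beside it stands a reaction energy of -42.5 kcal/mol in electronic energy between the separate, relaxed molecules of the two sides at B3LYP/def2-SVP//B3LYP-D3(BJ)/def2-SVP in the gas phase. And the dispersion term, what is its share in the barrier? At B3LYP-D3(BJ)/def2-SVP, in electronic energy, the D3(BJ) dispersion term lowers the barrier, counted from the separated molecules, by 8.9 kcal/mol.

Next, put the dispersion term back and change the basis set. Here you find a barrier in electronic energy above the separated molecules at B3LYP-D3(BJ)/6-31G(d)//B3LYP-D3(BJ)/def2-SVP in the gas phase that comes to 7.2 kcal/mol. The step as a whole comes out with a reaction energy of -52.0 kcal/mol in electronic energy between the separate, relaxed molecules of the two sides at B3LYP-D3(BJ)/6-31G(d)//B3LYP-D3(BJ)/def2-SVP in the gas phase. How does that barrier stand against the geometry's own level? Set against B3LYP-D3(BJ)/def2-SVP, B3LYP-D3(BJ)/6-31G(d)//B3LYP-D3(BJ)/def2-SVP moves the barrier, counted from the separated molecules, by 0.5 kcal/mol, which counts as about the same, both in electronic energy in the gas phase.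

One level remains: that basis set again, with another functional. On the same geometries the calculation delivers a barrier in electronic energy above the separated molecules at M06-2X/6-31G(d)//B3LYP-D3(BJ)/def2-SVP in the gas phase that comes to 9.2 kcal/mol. With it comes a reaction energy of -56.5 kcal/mol in electronic energy between the separate, relaxed molecules of the two sides at M06-2X/6-31G(d)//B3LYP-D3(BJ)/def2-SVP in the gas phase. And the shift? Set against B3LYP-D3(BJ)/def2-SVP, M06-2X/6-31G(d)//B3LYP-D3(BJ)/def2-SVP raises the barrier, counted from the separated molecules, by 1.5 kcal/mol, both in electronic energy in the gas phase. Outside that comparison, ωB97M-V/def2-TZVP, which benchmarks usually find more accurate, gives this step a barrier of 13.1 kcal/mol and a reaction energy of -50.3 kcal/mol on the same geometries.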